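Notes on this one, for later. What the forecaster saw: the structures, the bonds that change, the level, the medium and the question asked. What it did not see: any number from the calculation.

The reaction as drawn is `C[N:1](C)CC1CCC1.[CH3:9][F:6]>>C[N+:1](C)(CC1CCC1)[CH3:9].[F-:6]`. As drawn, from left to right, this step is a Menshutkin reaction (an amine with an alkyl halide). Partner A is `C[N:1](C)CC1CCC1`, which bears N1, and partner B is `[CH3:9][F:6]`, which bears F6 and C9. Reading the drawing: N1 carries two methyl groups and a methylene group that leads to a four-membered ring. C9 is a methyl carbon bound to F6. N1-C9 forms and C9-F6 breaks, and the products are a cation with the formal positive charge on N1 and a fluoride anion.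

The forecaster reasoned that fluoride should be a very poor leaving group, because the carbon-fluorine bond should be short and strong. It argued that the departing fluoride would also be small and hard. The forecaster expected the polar continuum to ease the charge separation, but it thought part of the cost would remain. The forecaster concluded that this pairing should push the barrier up. At the saddle point the carbon-fluorine bond would have to be stretched well beyond its reactant length before the nitrogen lone pair could take over. N1-C9 would still be somewhat longer than its final value. From that the forecaster inferred a transition state that would be late.

Now to the calculation, starting with the shape of the path and the geometry. The path runs in one stage, and the saddle point carries a single imaginary frequency of 587i cm-1.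

Take the breaking bond next. It starts out with a C9-F6 distance of 1.41 Å at the reactant end of the path, and the transition state has a C9-F6 distance of 1.82 Å at the transition state. The forecast of 1.85 Å for C9-F6 came out 0.03 Å too long, which counts as a hit.

Then the new bond, read from its finished form backward. The product end of the path has an N1-C9 distance of 1.50 Å at the product end of the path, and the transition state has an N1-C9 distance of 2.06 Å at the transition state. The forecast of 2.05 Å for N1-C9 came out 0.01 Å too short, which counts as a hit.

Geometry done, on to the electrons. By bond order is meant the Wiberg bond order in the IAO basis, by charge the IAO charge, at B3LYP-D3(BJ)/ma-def2-SVP (with p functions on hydrogen). The path starts with F6 with a charge of -0.38 e at the reactant end of the path and reaches the saddle point with F6 with a charge of -0.69 e at the transition state. On the nitrogen side, the same stretch runs from N1 with a charge of -0.25 e at the reactant end of the path to N1 with a charge of -0.11 e at the transition state. The saddle point itself shows an N1-C9 bond order of 0.41 and a C9-F6 bond order of 0.43. Put as progress, N1-C9 stands at 42% of its change in bond order, and C9-F6 stands at 50% of its change in bond order. On average the two forming and breaking bonds stand at 46% of their change in bond order. The blind forecast that the transition state would be late does not hold: the saddle point is central.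

A glance at the frontier orbitals of the two partners before the energies. The gap from the HOMO of partner B to the LUMO of partner A at B3LYP-D3(BJ)/ma-def2-SVP (with p functions on hydrogen), 9.9 eV, is larger than the gap from the HOMO of partner A to the LUMO of partner B at B3LYP-D3(BJ)/ma-def2-SVP (with p functions on hydrogen), 6.1 eV.

Now the height of the climb. What follows is electronic energy at B3LYP-D3(BJ)/def2-TZVP on geometries from B3LYP-D3(BJ)/ma-def2-SVP (with p functions on hydrogen) in a conductor-like polarizable continuum model of acetonitrile wherever nothing else is named, with each barrier counted from the complex of the two partners; the geometries were optimised in that medium too. Between the two ends, the step comes out with a reaction energy in electronic energy between the minima at the two ends of the path at B3LYP-D3(BJ)/def2-TZVP//B3LYP-D3(BJ)/ma-def2-SVP (with p functions on hydrogen) in a conductor-like polarizable continuum model of acetonitrile that comes to -3.3 kcal/mol. For the climb itself, with the saddle point and the minima on both sides kept as optimised at B3LYP-D3(BJ)/ma-def2-SVP (with p functions on hydrogen), the barrier in electronic energy above the complex of the two partners in a conductor-like polarizable continuum model of acetonitrile comes to 15.5 kcal/mol at B3LYP-D3(BJ)/ma-def2-SVP (with p functions on hydrogen), 22.2 kcal/mol at M06-2X/def2-TZVP, 20.6 kcal/mol at ωB97M-V/def2-TZVP, 21.3 kcal/mol at ωB97X-D/def2-TZVP and 17.5 kcal/mol at B3LYP-D3(BJ)/def2-TZVP. The blind forecast of 33.0 kcal/mol for the barrier in electronic energy above the complex of the two partners at B3LYP-D3(BJ)/def2-TZVP//B3LYP-D3(BJ)/ma-def2-SVP (with p functions on hydrogen) in a conductor-like polarizable continuum model of acetonitrile came out 15.5 kcal/mol too high.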